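`O=[N+]([O-])c1ccc([C:9]#[C:5][CH2:7][O:1][CH:4]=[CH2:2])cc1`

The bonds C2-C9 and O1-C7, the one to be made and the other to be broken, are read from the drawn reaction `O=[N+]([O-])c1ccc([C:9]#[C:5][CH2:7][O:1][CH:4]=[CH2:2])cc1>>O=[N+]([O-])c1ccc([C:9]([CH2:2][CH:4]=[O:1])=[C:5]=[CH2:7])cc1`. As drawn, from left to right, this step is a propargyl Claisen-type [3,3]-sigmatropic rearrangement to an allene. The reactant `[CH2:2]=[CH:4][O:1][CH2:7][C:5]#[C:9]c1ccc([N+](=O)[O-])cc1` is an ether whose oxygen O1 carries two carbon substituents. On one side stands a vinyl group, in which C4 bears one hydrogen and is joined by a double bond to the methylene end C2. On the other side stands the methylene carbon C7, joined to C5 of the carbon-carbon triple bond C5-C9. C5 bears no hydrogen and has no neighbours beyond C7 and C9. C9 carries a six-membered benzene ring, and a nitro group stands on the ring carbon para to that attachment. No bond of the benzene ring or of the nitro group changes. The reacting atoms form a chain that runs C2, C4, O1, C7, C5, C9, and at the saddle point these atoms form a ring of six atoms. C2-C9 forms between the two ends of that chain, and O1-C7 breaks near its middle. C4-O1 rises to a double bond, and C2-C4 drops to a single bond. C7-C5 rises to a double bond, and C5-C9 goes from a triple to a double bond. In the product `[CH2:7]=[C:5]=[C:9]([CH2:2][CH:4]=[O:1])c1ccc([N+](=O)[O-])cc1`, C9 bears the benzene ring, the new methylene link to C2 and the double bond to C5, while C4 and O1 make up an aldehyde group. C5 is the centre of an allene that ends in the methylene group C7. Barriers from the reactant at its lowest located minimum, in electronic energy, in the gas phase, on geometries optimised at B3LYP-D3(BJ)/def2-SVP. At B3LYP-D3(BJ)/def2-SVP this step's barrier is 29.7 kcal/mol, at B3LYP-D3(BJ)/def2-TZVP 28.4 kcal/mol: a move by -1.3 kcal/mol. Its class, 112 steps computed alike, has a median of -1.1 kcal/mol for that change, with eight of ten from -1.8 kcal/mol to +0.3 kcal/mol: this step lies inside that span. What to allow for on a next step of this class computed alike: 1.4 kcal/mol around the barrier at B3LYP-D3(BJ)/def2-SVP with the class's median added, as in eight of ten or more of these steps. For this step the sum is 28.6 kcal/mol and the barrier at B3LYP-D3(BJ)/def2-TZVP 28.4 kcal/mol: 0.2 kcal/mol apart, within the allowance; without the median added the miss is 1.3 kcal/mol; this step is itself among the 112 steps counted.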